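Start with the molecule at rest, every bond still as drawn. The reactant `C[C@H:8]1[NH:9][C:7](=O)[CH2:5]1` is a ring of four atoms: the methyl-bearing carbon C8, the nitrogen N9 with its hydrogen, the carbonyl carbon C7 and the methylene carbon C5. The products are `C[CH:8]=[CH2:5]` and `O=[C:7]=[NH:9]`, so the ring has to come apart along two opposite edges. C5-C7 breaks, and C8-N9 breaks. The two edges that stay are the ones that hold the products in one piece each. C8-C5 rises to a double bond in the alkene, and N9-C7 rises to a double bond in the nitrogen-containing fragment. The whole change looks like this: `C[C@H:8]1[NH:9][C:7](=O)[CH2:5]1>>C[CH:8]=[CH2:5].O=[C:7]=[NH:9]`.

That much can be read from the drawings. What the drawings leave open is what a chemist wants to know about such a cleavage. Do the two ring bonds go together, or one after the other? Where along the way does the top of the hill lie? And how high is that hill?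

Two conventions are needed to follow the path. On how the bonding is described, the bond orders are of Wiberg's kind, in the IAO basis and the charges are IAO charges. On the energies, barriers are counted from the minimum at the reactant end of the path; unless something else is named they are given in electronic energy, in the gas phase, at B3LYP-D3(BJ)/def2-SVP.

Now walk away from the reactant and watch the two ring bonds that have to go, one on each side of the carbonyl-nitrogen edge. The thing to compare is how each of them stands in length and in bond order at the same moment. In the calculation, 27% into the stretch of the path in which the bonds change, the electronic energy at B3LYP-D3(BJ)/def2-SVP in the gas phase stands at 35.1 kcal/mol above the minimum at the reactant end of the path; C5-C7 is 1.59 Å long (bond order 0.85), C8-N9 is 2.00 Å long (0.66).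

The question of sequence can be put directly at this stage. As for the sequence, along the path C8-N9 changes before C5-C7.

Next comes the top of the hill. Its place is given on the same scale as the points of the path: the transition state comes at 60% of the stretch of the path in which the bonds change. The four reacting atoms C5, C7, N9 and C8 form the ring at that saddle point, and the computed climb to it is a barrier in electronic energy above the minimum at the reactant end of the path at B3LYP-D3(BJ)/def2-SVP in the gas phase that comes to 49.7 kcal/mol. A second look at the same geometries, with another treatment of the energy, yields a barrier in electronic energy above the minimum at the reactant end of the path at ωB97M-V/def2-TZVP//B3LYP-D3(BJ)/def2-SVP in the gas phase that comes to 52.1 kcal/mol.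

What is left to see lies on the product side. There the interest is in what still ties the alkene carbons to the other fragment: the link from C5 to the carbonyl carbon, and the link from C8 to nitrogen. Past the saddle point, 77% into the stretch of the path in which the bonds change, the electronic energy at B3LYP-D3(BJ)/def2-SVP in the gas phase stands at 45.1 kcal/mol above the minimum at the reactant end of the path; C5-C7 is 2.04 Å long (bond order 0.26), C8-N9 is 2.38 Å long (0.05).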